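Exam question: for the step `CC(C)/[CH:7]=[S+:8]/[O-:9].CC[C:1]#[C:2]C>>CC[C:1]1=[C:2](C)[C@@H:7](C(C)C)[S:8][O:9]1`, how high is the barrier, how long are the two forming bonds at the transition state, and what kind of transition state is it?

The forecaster could see the structures, the bonds that change, the level, the medium and what was asked, and it could see no number of the calculation. The step drawn here, read from left to right, is a 1,3-dipolar cycloaddition of a sulfine (a thiocarbonyl oxide) to an alkyne. Partner A is `CC(C)/[CH:7]=[S+:8]/[O-:9]`, which bears C7, S8 and O9, and partner B is `C[C:2]#[C:1]CC`, which bears C1 and C2. Partner A carries the isopropyl group on C7, and S8 stands between C7 and O9. Partner B carries an ethyl group on C1 and a methyl group on C2. As drawn, C7-C2 and O9-C1 are the two new bonds, and a ring of five atoms closes through C1, C2, C7, S8 and O9. C7-S8 drops to a single bond. C1 and C2, joined by a triple bond in partner B, stand joined by a double bond in the product.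

The forecaster began with the barrier. It reasoned that a dialkyl alkyne with no activating group would leave a wide orbital gap. It also reasoned that a sulfine would be only a moderately reactive dipole. The forecaster argued that the entropy cost of bringing two partners into one ordered transition state should come on top of the electronic barrier. The forecaster concluded that these costs would give one definite figure for the free-energy barrier above the complex of the two partners.

The forecaster turned next to the two forming bonds. The forecaster thought that C7 would carry most of the nucleophilic character of partner A. It reasoned that C7-C2 should be the shorter of the two distances at the transition state. It expected the difference to be modest because it judged the two alkyne carbons to be electronically alike. The forecaster guessed a figure for each of the two distances.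

The look of the transition state was the last item. The forecaster pictured both partners as still essentially intact at that point, with the alkyne only beginning to bend. The forecaster concluded that the transition state should lie centrally along the path.

Now the calculation, beginning with the geometry. The saddle point of the step has a single imaginary frequency of 401i cm-1, and along the path the bonds change in one stage. Of the stretching of the two forming bonds in the imaginary mode, C7-C2 makes up 60%.

The carbon-carbon contact comes next. The optimised saddle point has C7-C2 measuring 2.24 Å at the transition state. The forecast of 2.25 Å for C7-C2 came out 0.01 Å too long, which counts as a hit. At the oxygen terminus the same structure has O9-C1 measuring 2.19 Å. The forecast of 2.35 Å for O9-C1 came out 0.16 Å too long. The finished ring carries C7-C2 measuring 1.52 Å at the product end of the path and O9-C1 measuring 1.37 Å.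

What do the bonds look like in electronic terms? The bond orders are of Wiberg's kind, in the IAO basis and the charges are IAO charges, at B3LYP-D3(BJ)/def2-SVP. The two new contacts stand at a bond order of 0.34 for C7-C2 at the transition state and a bond order of 0.27 for O9-C1. The bonds inherited from the partners stand at a bond order of 1.34 for C7-S8, a bond order of 2.41 for C2-C1 and a bond order of 1.15 for S8-O9. How far has the change gone? C7-C2 has covered 34% of the way to its product bond order, and O9-C1 has covered 26% of the way to its product bond order. On average the two forming bonds stand at 30% of their change in bond order. The blind forecast that the transition state would be central does not hold: this is an early transition state.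

What happens to the charge on the two partners? Partner B has given up 0.07 e of charge at the transition state, and partner A has taken up 0.07 e of charge at the transition state. Along the new carbon-oxygen contact, the path leads from O9 with a charge of -0.80 e at the reactant end of the path to O9 with a charge of -0.72 e at the transition state. Its carbon end runs from C1 with a charge of -0.06 e at the reactant end of the path to C1 with a charge of 0.04 e at the transition state.

The energy of the step remains to be answered. What follows is free energy (low modes after Grimme, 1 M) at ωB97M-V/def2-TZVP on geometries from B3LYP-D3(BJ)/def2-SVP in the gas phase wherever nothing else is named, with each barrier counted from the complex of the two partners. Taking the saddle point apart into its two distorted partners, the calculation finds that the 12.4 kcal/mol of electronic energy to distort partner A, the 12.5 kcal/mol of electronic energy to distort partner B and the electronic interaction energy of -12.4 kcal/mol between them add up to the barrier of 12.5 kcal/mol in electronic energy above the separated molecules at B3LYP-D3(BJ)/def2-SVP in the gas phase. For the step from end to end there is a reaction energy in free energy (low modes after Grimme, 1 M) between the minima at the two ends of the path at ωB97M-V/def2-TZVP//B3LYP-D3(BJ)/def2-SVP in the gas phase that comes to -38.7 kcal/mol. The barrier asked for in the question is a barrier of 29.7 kcal/mol in free energy (low modes after Grimme, 1 M) above the complex of the two partners at ωB97M-V/def2-TZVP//B3LYP-D3(BJ)/def2-SVP in the gas phase. The blind forecast of 27.0 kcal/mol for the barrier in free energy (low modes after Grimme, 1 M) above the complex of the two partners at ωB97M-V/def2-TZVP//B3LYP-D3(BJ)/def2-SVP in the gas phase came out 2.7 kcal/mol too low.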